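What barrier does the calculation give for the step `Cl[C:4]#[N+:2][O-:7].CN(C)/[CH:5]=[CH:6]/C=O>>CN(C)[C@@H:5]1[O:7][N:2]=[C:4](Cl)[C@H:6]1C=O`, and how far does that number differ across the settings compared?

At the saddle point the reacting atoms C4, N2, O7, C5 and C6 form a ring of five atoms, and the formyl group is s-trans to the reacting C5-C6 double bond. Three of these atoms come from the first reactant, `[O-:7][N+:2]#[C:4]Cl`, a chain in which C4 carries the chlorine, a triple bond joins C4 to N2, and a single bond joins N2 to O7. N2 bears a formal positive charge and O7 a formal negative charge. The other two atoms come from the second reactant, `CN(C)/[CH:5]=[CH:6]/C=O`, where a double bond joins C5 and C6, C5 carries the dimethylamino group and C6 carries the formyl group.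

The chain has two ends, C4 and O7, and the double bond has two carbons, C5 and C6, so two pairings can be drawn. The product, `CN(C)[C@@H:5]1[O:7][N:2]=[C:4](Cl)[C@H:6]1C=O`, shows the pairing of this step: C4 is bonded to C6, the carbon with the formyl group, and O7 is bonded to C5, the carbon with the dimethylamino group. Its five-membered ring runs from O7 through N2, C4, C6 and C5 and back to O7. In that ring a double bond joins N2 and C4, a single bond joins C5 and C6, and neither formal charge remains. As the product is drawn, C5 and C6 are both stereocentres.

What remains is the height of the barrier on the way from the two reactants to this ring.

Energies are electronic, at B3LYP-D3(BJ)/def2-SVP; the barrier is counted from the complex of the two partners; each number in a solvent rests on single points at the gas-phase geometries and is set against the gas phase; 0.5 kcal/mol or less counts as about the same.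

For this step the calculation gives a barrier of 9.9 kcal/mol in the gas phase.

In the product as drawn, O7 stands between N2 and C5.

In the conductor-like model acetonitrile lowers the barrier by 0.4 kcal/mol and toluene lowers it by 0.2 kcal/mol: both count as about the same as in the gas phase.

C6 is bonded to the carbon of the formyl group on both sides of the arrow.

In SMD acetonitrile lowers the barrier by 1.3 kcal/mol and toluene lowers it by 0.5 kcal/mol: the second counts as about the same as in the gas phase.

For acetonitrile SMD leaves the barrier 0.9 kcal/mol below the conductor-like model's, the larger of the two gaps between the models.

By charge is meant the IAO charge.

The labelled atoms are, as drawn, C4, N2 and O7 of the chain and C5 and C6 of the double bond; at them C4-C6 and O7-C5 form, C4-N2 drops from a triple to a double bond, and C6-C5 drops to a single bond.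

Signs aside, the labelled atoms bear 0.18 e less charge at the transition state than at the reactant end of the path.

Take 100 steps computed alike whose labelled atoms bear over 0.10 e less charge, signs aside, at the transition state: acetonitrile in the conductor-like model lowers the barrier in 31 of them, leaves it about the same in 36 and raises it in 33; this step is among the 36 with about the same barrier; in SMD acetonitrile lowers this step's barrier.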